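Notes to self on the step `O=[C:7]1C[CH:3]=[CH:6][CH2:2][NH:1]1>>O=[C:7]1C[CH:3]=[CH:6][CH-:2][NH2+:1]1`. Start from the drawing. The reactant `O=[C:7]1C[CH:3]=[CH:6][CH2:2][NH:1]1` is a six-membered ring. C2 carries H2 and sits between the alkene carbon C6 and the ring nitrogen N1. N1 in turn is bonded to the carbonyl carbon C7. On paper two things happen: C2-H2 breaks and N1-H2 forms. The product `O=[C:7]1C[CH:3]=[CH:6][CH-:2][NH2+:1]1` is drawn with a negative formal charge on C2 and a positive one on N1. C2, N1 and H2 are the reacting atoms, and they form a ring of three atoms at the saddle point.

What would one expect with only the structures in hand? The forecaster reasoned that the negative charge on C2 should spread over C6 and C3 and so get some help, while the lone pair on N1 should already be tied up with the carbonyl at C7, making N1 a poor acceptor for a proton. With no surroundings to support the separated charges, the product should lie high above the reactant, and the cramped three-centre bridge should put the barrier higher still. For a step like that the forecaster expected H2 to have moved a good way over: the old bond clearly stretched, the new one already fairly short, and the forming bond further along by bond order.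

Now the geometry, at B3LYP-D3(BJ)/def2-SVP in the gas phase. The saddle point shows N1-H2 at 1.13 Å and C2-H2 at 1.49 Å at the transition state. On the forming bond: the forecast of 1.25 Å for N1-H2 came out 0.12 Å too long, which counts as a hit. On the breaking bond: the forecast of 1.40 Å for C2-H2 came out 0.09 Å too short, which counts as a hit. How far has each come? N1-H2 has come 65% of the way from its reactant to its product Wiberg bond order, and C2-H2 has come 70% of the way from its reactant to its product Wiberg bond order. On which has the edge: the blind forecast that N1-H2 would be further along than C2-H2 at the transition state stays open: the calculation does not settle it. As for its place on the path, the transition state is late.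

Where has the charge gone by then? This level gives C2 carrying an IAO charge of -0.34 e at the transition state and H2 carrying an IAO charge of 0.32 e.

Finally the cost. The calculation gives a barrier of 83.2 kcal/mol in electronic energy above the minimum at the reactant end of the path, and the step ends at a reaction energy of 67.0 kcal/mol in electronic energy. On the height: the forecast of 68.0 kcal/mol for the barrier in electronic energy came out 15.2 kcal/mol too low.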